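`COC[N:4]=[N+:1]=[N-:3].CCS(=O)(=O)[C:9]#[N:7]`

Let us begin with what stands on the board. The azide carries a methoxymethyl group on N4; N1 is the central nitrogen, and N3 is the terminal one, with no substituent. The second molecule has an ethylsulfonyl group on C9, the carbon of the cyano group, and N7 at the other end of that group bears no substituent. We write the step out as `COC[N:4]=[N+:1]=[N-:3].CCS(=O)(=O)[C:9]#[N:7]>>CCS(=O)(=O)[c:9]1[n:4](COC)[n:1][n:3][n:7]1`.

The step drawn here, read from left to right, is a 1,3-dipolar cycloaddition of an organic azide to a cyano group.

Two bonds form, N4-C9 and N3-N7. The product is a five-membered ring of four nitrogens and one carbon, with the methoxymethyl group still on N4 and the ethylsulfonyl group still on C9.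

We have one set of structures to work with. The saddle point and the minima on both sides are optimised at B3LYP-D3(BJ)/def2-SVP, and each of the other levels we use is a single point on those structures. How high is the barrier to this ring? What becomes of that number when we keep the basis set and change the method, when we keep the method and change the basis set, and when we change both? And what does the reaction energy come to across the same levels?

We need a convention for the numbers: the level is B3LYP-D3(BJ)/def2-SVP in the gas phase, the energies are given in electronic energy and a barrier is counted from the separated molecules, unless something else is named.

We take the shifts one at a time, and we start with the basis set held in place. Here, going from B3LYP-D3(BJ)/def2-SVP to B3LYP/def2-SVP//B3LYP-D3(BJ)/def2-SVP, in electronic energy in the gas phase, raises the barrier, counted from the separated molecules, by 8.0 kcal/mol.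

Now we return to the method of the optimisation and exchange the basis set. On this change, going from B3LYP-D3(BJ)/def2-SVP to B3LYP-D3(BJ)/6-31G(d)//B3LYP-D3(BJ)/def2-SVP, in electronic energy in the gas phase, raises the barrier, counted from the separated molecules, by 1.7 kcal/mol.

Our third change replaces method and basis set in one move. For this pair, going from B3LYP-D3(BJ)/def2-SVP to PBE0-D3(BJ)/def2-TZVP//B3LYP-D3(BJ)/def2-SVP, in electronic energy in the gas phase, raises the barrier, counted from the separated molecules, by 6.7 kcal/mol.

With the shifts on the board, we write the barriers themselves beside them, level by level. For this saddle point, keeping the structures of the saddle point and of the minima on both sides as B3LYP-D3(BJ)/def2-SVP gave them, the barrier in electronic energy above the separated molecules in the gas phase is 5.0 kcal/mol at B3LYP-D3(BJ)/def2-SVP, 13.0 kcal/mol at B3LYP/def2-SVP, 6.7 kcal/mol at B3LYP-D3(BJ)/6-31G(d) and 11.7 kcal/mol at PBE0-D3(BJ)/def2-TZVP.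

Now the reaction energies, in the same order of levels. We begin with the level of the optimised structures, which gives a -42.1 kcal/mol reaction energy at B3LYP-D3(BJ)/def2-SVP in the gas phase, in electronic energy, between the separate, relaxed molecules of the two sides.

Next on the board comes a -34.0 kcal/mol reaction energy at B3LYP/def2-SVP//B3LYP-D3(BJ)/def2-SVP in the gas phase, in electronic energy, between the separate, relaxed molecules of the two sides.

The exchanged basis set brings a -41.3 kcal/mol reaction energy at B3LYP-D3(BJ)/6-31G(d)//B3LYP-D3(BJ)/def2-SVP in the gas phase, in electronic energy, between the separate, relaxed molecules of the two sides.

The fourth line on the board carries a -42.7 kcal/mol reaction energy at PBE0-D3(BJ)/def2-TZVP//B3LYP-D3(BJ)/def2-SVP in the gas phase, in electronic energy, between the separate, relaxed molecules of the two sides. Outside that comparison, ωB97M-V/def2-TZVP, which benchmarks usually find more accurate, gives this step a barrier of 14.1 kcal/mol and a reaction energy of -39.3 kcal/mol on the same geometries.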